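Let us put the two molecules side by side and read them before anything else. The first is `N[C:7](O)=[O:1]`: the carbon C7 carries an amino group, a hydroxyl group and the doubly bonded oxygen O1. The second is `C=[C:6]=[CH:2]C`: C6 is the middle carbon of two cumulated double bonds, with a terminal methylene on one side and C2 on the other, and C2 bears a hydrogen and a methyl group.

Now the product, `C=[C:6]1[C:7](N)(O)[O:1][CH:2]1C`. It is drawn as a ring of four atoms, three carbons and one oxygen. C7 still holds its amino and hydroxyl groups. C6 keeps its double bond to the methylene outside the ring. C2 keeps its methyl group.

Which bonds have to change to get there? C6-C7 forms and C2-O1 forms. C2-C6 drops to a single bond, and C7-O1 drops to a single bond as well. At the saddle point the reacting atoms, O1, C2, C6 and C7, form a ring of four atoms.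

Two double bonds meet across a four-membered arrangement, and we want to know what that costs. How high is the barrier at the level where the geometries were optimised? What do the other levels give as single points on those same structures? And what part does the dispersion term play?

Before any energy goes on the board, our convention: energies are given in electronic energy at B3LYP-D3(BJ)/def2-SVP in the gas phase, unless something else is named, and a barrier is counted from the separated molecules.

We start at the geometry's own level, where the calculation finds a barrier of 59.2 kcal/mol in electronic energy above the separated molecules at B3LYP-D3(BJ)/def2-SVP in the gas phase.

Next we keep everything and take away only the dispersion term, which leaves a barrier of 64.7 kcal/mol in electronic energy above the separated molecules at B3LYP/def2-SVP//B3LYP-D3(BJ)/def2-SVP in the gas phase. Written as a difference, at B3LYP-D3(BJ)/def2-SVP, in electronic energy, the D3(BJ) dispersion term lowers the barrier, counted from the separated molecules, by 5.5 kcal/mol.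

Then we turn to the two levels with the triple-zeta basis set. For the first of them the single points yield a barrier of 65.5 kcal/mol in electronic energy above the separated molecules at M06-2X/def2-TZVP//B3LYP-D3(BJ)/def2-SVP in the gas phase. As a shift, set against B3LYP-D3(BJ)/def2-SVP, M06-2X/def2-TZVP//B3LYP-D3(BJ)/def2-SVP raises the barrier, counted from the separated molecules, by 6.3 kcal/mol, both in electronic energy in the gas phase.

For the last level on our board we write down a barrier of 62.6 kcal/mol in electronic energy above the separated molecules at ωB97M-V/def2-TZVP//B3LYP-D3(BJ)/def2-SVP in the gas phase. Here too we note the shift: set against B3LYP-D3(BJ)/def2-SVP, ωB97M-V/def2-TZVP//B3LYP-D3(BJ)/def2-SVP raises the barrier, counted from the separated molecules, by 3.4 kcal/mol, both in electronic energy in the gas phase.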